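I read the step as drawn: `FC(F)(F)[C:5]#[N+:6][S-:1].C[C:8](c1cccnc1)=[CH2:4]>>C[C@@:8]1(c2cccnc2)[S:1][N:6]=[C:5](C(F)(F)F)[CH2:4]1`. The forecaster thought of the left-hand molecule as a linear dipole, negative at sulfur and positive at C5.

As drawn, from left to right, this step is a 1,3-dipolar cycloaddition of a nitrile sulfide to an alkene. Partner A is `FC(F)(F)[C:5]#[N+:6][S-:1]`, which bears S1, C5 and N6, and partner B is `[CH2:4]=[C:8](C)c1cccnc1`, which bears C4 and C8.

I read the atoms next. N6 stands between S1 and C5. C5 carries the trifluoromethyl group. In partner B, C4 is the methylene end. C8 carries a methyl group and a pyridine ring. Two bonds must form, C5-C4 and S1-C8. C4-C8 drops to a single bond, and C5-N6 drops to a double bond. The drawn product has a five-membered ring with one sulfur and one nitrogen. That is all the structures give me.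

Now I follow the forecaster's reasoning, one step at a time. The forecaster reasoned that the trifluoromethyl group would withdraw electron density and lower the empty orbital of the dipole. It thought that this would make partner A the electrophile. The forecaster expected the filled orbital of the alkene to have its larger coefficient on C4. It reasoned that the main contact should therefore be C5 to C4. The forecaster argued that bonds to sulfur would be long by nature. The forecaster pictured sulfur reaching for C8 at a greater distance. The forecaster judged this dipole to be reactive toward the alkene, with a small orbital gap. It thought that bending the dipole would cost little. The forecaster concluded that ring closure would release energy and that the transition state would resemble the reactants. So the transition state should be early, with both forming bonds distant from their final values. The forecaster guessed one value for the barrier and one length for each forming bond.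

Now the calculation. I take the frontier orbitals. Partner B brings the HOMO of partner B at -6.5 eV at B3LYP-D3(BJ)/def2-SVP and the LUMO of partner B at -1.3 eV at B3LYP-D3(BJ)/def2-SVP. Partner A brings the HOMO of partner A at -6.9 eV at B3LYP-D3(BJ)/def2-SVP and the LUMO of partner A at -1.7 eV at B3LYP-D3(BJ)/def2-SVP. The gap from the HOMO of partner B to the LUMO of partner A at B3LYP-D3(BJ)/def2-SVP, 4.9 eV, is smaller than the gap from the HOMO of partner A to the LUMO of partner B at B3LYP-D3(BJ)/def2-SVP, 5.6 eV.

How high is the climb? Barriers are counted from the complex of the two partners; unless something else is named they are given in electronic energy, in the gas phase, at ωB97M-V/def2-TZVP//B3LYP-D3(BJ)/def2-SVP. The calculation gives a barrier of 10.3 kcal/mol in electronic energy above the complex of the two partners at ωB97M-V/def2-TZVP//B3LYP-D3(BJ)/def2-SVP in the gas phase. The blind forecast of 14.0 kcal/mol for the barrier in electronic energy above the complex of the two partners at ωB97M-V/def2-TZVP//B3LYP-D3(BJ)/def2-SVP in the gas phase was 3.7 kcal/mol too high. I take the step as a whole next, and it has a reaction energy in electronic energy between the minima at the two ends of the path at ωB97M-V/def2-TZVP//B3LYP-D3(BJ)/def2-SVP in the gas phase that comes to -53.7 kcal/mol.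

How far apart are the reacting atoms at the top of the climb? I look at the carbon-carbon contact. The optimised structure has C5-C4 measuring 2.20 Å at the transition state. The forecast of 2.20 Å for C5-C4 was exactly right, which counts as a hit. The path ends with C5-C4 measuring 1.51 Å at the product end of the path.

Now the contact to sulfur. The same structure has S1-C8 measuring 3.24 Å at the transition state. The forecast of 2.60 Å for S1-C8 was 0.64 Å too short. Then comes S1-C8 measuring 1.91 Å at the product end of the path.

How far have the bonds changed? By bond order is meant the Wiberg bond order in the IAO basis, by charge the IAO charge, at B3LYP-D3(BJ)/def2-SVP. The path runs in one stage. Along the path C5-C4 changes before S1-C8. The forming bonds appear as C5-C4 with a bond order of 0.28 at the transition state and S1-C8 with a bond order of 0.14. The bonds of the drawn partners appear as C5-N6 with a bond order of 2.15 and C4-C8 with a bond order of 1.60.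

I check the charge next. Partner B has given up 0.08 e of charge at the transition state, and partner A has taken up 0.08 e of charge at the transition state.

Last, I put each forming bond on its own scale. C5-C4 has covered 28% of the way to its product bond order at the transition state, and S1-C8 has covered 15% of the way to its product bond order. On average the two forming bonds stand at 22% of their change in bond order. The blind forecast that the transition state would be early holds: the transition state is early.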